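Start from the drawing, with the groups on the reacting atoms in view: `C/[C:9](N)=[C:3](\O)[CH:6]=[O:1]>>C[C@:9]1(N)[C@H:6]2[O:1][C@:3]21O`. The bonds that change in this step: a carbon-carbon bond forms, a carbon-oxygen bond forms, a carbon-carbon double bond becomes a single bond and a carbon-oxygen double bond becomes a single bond; the members of its class, steps that start from one molecule, drawn from a public data set and recomputed here, share this pattern. Membership goes by the changing bonds and by which of them share an atom, not by what else the molecule bears; the largest member has 9 non-hydrogen atoms. Groups, for my own later reading. C9 carries a methyl group and an amino group and is double-bonded to C3. C3 carries a hydroxyl group and has a single bond to C6. C6 is the carbon of an aldehyde group: one hydrogen, and a double bond to O1. Along the chain C9, C3, C6, O1 the drawing has a double bond, a single bond and a double bond. The methyl and hydroxyl groups are drawn on the same side of the C3-C9 double bond. One molecule, nothing else comes in. Two bonds form: C9-C6 and C3-O1. C3-C9 drops to a single bond, and C6-O1 drops to a single bond. The product has two rings of three atoms sharing one carbon-carbon bond: an all-carbon ring of C3, C6 and C9, and an oxygen-containing ring of C3, C6 and O1. C9 now bears its methyl and amino groups and two ring carbons; C3 bears its hydroxyl group, O1 and two ring carbons; C6 bears its hydrogen, O1 and two ring carbons. Counted from the minimum at the reactant end of the path: electronic energies, gas phase, geometries from B3LYP-D3(BJ)/def2-SVP throughout. From B3LYP/def2-SVP to B3LYP-D3(BJ)/def2-SVP this step's barrier goes from 94.2 kcal/mol to 94.5 kcal/mol: by +0.3 kcal/mol. Its class, 118 steps computed alike, has a median of -0.4 kcal/mol for that change, with eight of ten from -0.9 kcal/mol to +0.4 kcal/mol: this step lies inside that span. In the median the class hardly moves, by -0.4 kcal/mol: what matters is the allowance; for a next step computed alike expect the barrier at B3LYP-D3(BJ)/def2-SVP within 0.8 kcal/mol of its barrier at B3LYP/def2-SVP plus the class's median: of the steps counted, eight of ten or more bear that out. If nothing is added, this step's barrier at B3LYP/def2-SVP is 0.3 kcal/mol off the one at B3LYP-D3(BJ)/def2-SVP; with the median added the sum reads 93.8 kcal/mol and misses by 0.7 kcal/mol: within the allowance; on this step the median added makes the miss larger, not smaller. This step is one of the 118 steps counted.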